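`CC(=O)[C:4]1=[C:7](C)[CH2:6][S:3](=O)(=O)[CH2:9]1>>CC(=O)[C:4]([C:7](C)=[CH2:6])=[CH2:9].O=[S:3]=O`

`COC(=O)[C:4]1=[C:7](C)[CH2:6][S:3](=O)(=O)[CH2:9]1>>COC(=O)[C:4]([C:7](C)=[CH2:6])=[CH2:9].O=[S:3]=O`

The two reactions drawn here belong to one class: read from left to right, each is a cheletropic loss of sulfur dioxide from a 3-sulfolene to a diene.

The single change between the two structures is the group on C4: the acetyl member carries an acetyl group there, and the methoxycarbonyl member carries a methoxycarbonyl group. In the acetyl member, the carbonyl carbon bonded to C4 also bears a methyl group; in the methoxycarbonyl member, it bears a methoxy group. Each starting molecule is a five-membered ring with one sulfur atom in it, and that sulfur carries two doubly bonded oxygen atoms. The ring runs from S3 through C6, C7, C4 and C9 and back to S3. C6 and C9 are methylene carbons, C7 bears a methyl group, and C4 and C7 share the ring's double bond. In both members two bonds break, C6-S3 and C9-S3, and S3 leaves with its two oxygen atoms. C6-C7 rises to a double bond, C4-C9 rises to a double bond, and C7-C4 drops to a single bond. The changed group therefore stands on an atom that keeps its neighbours and changes only its bond orders, and that atom is next to C9, which loses S3. Each member gives sulfur dioxide and an open-chain diene with methylene ends at C6 and C9, the methyl group on C7 and the changed group on C4.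

Both levels use one set of geometries, optimised at B3LYP-D3(BJ)/def2-SVP; for either member a barrier is the height above the reactant at its lowest located minimum; gaps of 1.0 kcal/mol or less are left uncalled; electronic energy and the gas phase apply to every barrier here.

At M06-2X/def2-TZVP, the acetyl member has a barrier of 32.5 kcal/mol and the methoxycarbonyl member one of 33.7 kcal/mol: the two lie 1.2 kcal/mol apart, and the acetyl member has the lower barrier.

The acetyl member comes to a barrier of 34.8 kcal/mol at ωB97M-V/def2-TZVP, the methoxycarbonyl member to one of 36.1 kcal/mol; between the two lies a gap of 1.3 kcal/mol, the acetyl member being the lower.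

The acetyl member's barrier moves by +2.3 kcal/mol from M06-2X/def2-TZVP to ωB97M-V/def2-TZVP, the methoxycarbonyl member's by +2.4 kcal/mol; the gap, the methoxycarbonyl member's barrier less the acetyl member's, goes from +1.2 kcal/mol to +1.3 kcal/mol: a move of 0.1 kcal/mol.

For the 397 pairs counted in this class, which 293 reactions make up, the sizes of the moves have these medians: 2.1 kcal/mol for a barrier, 0.2 kcal/mol for a gap; for eight of ten gaps the move is 0.4 kcal/mol or less; 240 of the pairs have a gap that is called at M06-2X/def2-TZVP: at ωB97M-V/def2-TZVP the order is kept in 227 of these, turned round in none and too close to call in 13; the count takes in this pair too.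

As for a further pair of this class, carry the gap over from M06-2X/def2-TZVP to ωB97M-V/def2-TZVP unchanged and allow 0.4 kcal/mol, which covers eight cases of ten; a barrier by itself moves by 2.1 kcal/mol in the median, at least twice as far as a gap (0.2 kcal/mol); these numbers are on the change of level alone, not on how true either level is.

This pair's gap moves by 0.1 kcal/mol, within the allowance of 0.4 kcal/mol; the pair's order holds: the acetyl member has the lower barrier at M06-2X/def2-TZVP and at ωB97M-V/def2-TZVP.

How often such an estimate holds was counted on some computed cases of the class; for further cases it may hold less often.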